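`CC[B:2](CC)[C@@H:9]1[CH:5]=[CH:6][CH:8]=[C:3]1C(F)F`

A diethylboryl group sits on C9 of a five-membered carbon ring, next to a hydrogen on the same atom, and a difluoromethyl group sits on the neighbouring ring atom C3: `CC[B:2](CC)[C@@H:9]1[CH:5]=[CH:6][CH:8]=[C:3]1C(F)F>>CC[B:2](CC)[C:3]1(C(F)F)[CH:9]=[CH:5][CH:6]=[CH:8]1`.

Boron passes from C9 to C3 across the ring edge that joins them. B2-C3 forms and B2-C9 breaks. In the ring, C9-C5 rises to a double bond and C8-C6 rises to a double bond, while C3-C8 drops to a single bond and C6-C5 drops to a single bond.

As drawn, from left to right, this step is a [1,5]-sigmatropic shift of a boryl group around a cyclopentadiene ring.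

How high is the barrier of this step? An answer needs a convention. What follows is electronic energy at ωB97M-V/def2-TZVP on geometries from B3LYP-D3(BJ)/def2-SVP in the gas phase, with each barrier counted from the reactant at its lowest located minimum, wherever nothing else is named. On that footing, the calculation finds a barrier of 6.9 kcal/mol at ωB97M-V/def2-TZVP//B3LYP-D3(BJ)/def2-SVP in the gas phase, in electronic energy, above the reactant at its lowest located minimum.

What becomes of this number as the bare electronic energy gives way to other kinds of energy? Zero-point energy is the vibrational energy that a molecule retains even at absolute zero. With it included, the step has a barrier of 7.0 kcal/mol at ωB97M-V/def2-TZVP//B3LYP-D3(BJ)/def2-SVP in the gas phase, in electronic energy with zero-point energy, above the reactant at its lowest located minimum. Enthalpy comes next, with a barrier of 6.5 kcal/mol at ωB97M-V/def2-TZVP//B3LYP-D3(BJ)/def2-SVP in the gas phase, in enthalpy, above the reactant at its lowest located minimum. Free energy brings a barrier of 7.7 kcal/mol at ωB97M-V/def2-TZVP//B3LYP-D3(BJ)/def2-SVP in the gas phase, in free energy (harmonic, 1 atm), above the reactant at its lowest located minimum. The treatment of the low modes brings a barrier of 7.5 kcal/mol at ωB97M-V/def2-TZVP//B3LYP-D3(BJ)/def2-SVP in the gas phase, in free energy (low modes after Grimme, 1 atm), above the reactant at its lowest located minimum. The standard state remains, and here the step has a barrier of 7.7 kcal/mol at ωB97M-V/def2-TZVP//B3LYP-D3(BJ)/def2-SVP in the gas phase, in free energy (harmonic, 1 M), above the reactant at its lowest located minimum. Both changes at once give a barrier of 7.5 kcal/mol at ωB97M-V/def2-TZVP//B3LYP-D3(BJ)/def2-SVP in the gas phase, in free energy (low modes after Grimme, 1 M), above the reactant at its lowest located minimum.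

What does the choice of level do when the geometries stay as they are? With the saddle point and the minima on both sides kept as optimised at B3LYP-D3(BJ)/def2-SVP, the barrier in electronic energy above the reactant at its lowest located minimum in the gas phase comes to 9.0 kcal/mol at B3LYP-D3(BJ)/def2-SVP, 5.7 kcal/mol at PBE0-D3(BJ)/def2-SVP, 7.8 kcal/mol at ωB97X-D/6-311+G(d,p), 7.5 kcal/mol at ωB97X-D/def2-TZVP and 6.9 kcal/mol at ωB97M-V/def2-TZVP.

Three of these levels can also be set against the level of the geometries. In one case, with B3LYP-D3(BJ)/def2-SVP as the reference, PBE0-D3(BJ)/def2-SVP//B3LYP-D3(BJ)/def2-SVP gives a barrier, counted from the reactant at its lowest located minimum, that is 3.3 kcal/mol lower, in electronic energy in the gas phase. In a second case, with B3LYP-D3(BJ)/def2-SVP as the reference, ωB97X-D/6-311+G(d,p)//B3LYP-D3(BJ)/def2-SVP gives a barrier, counted from the reactant at its lowest located minimum, that is 1.2 kcal/mol lower, in electronic energy in the gas phase. In a third, with B3LYP-D3(BJ)/def2-SVP as the reference, ωB97X-D/def2-TZVP//B3LYP-D3(BJ)/def2-SVP gives a barrier, counted from the reactant at its lowest located minimum, that is 1.5 kcal/mol lower, in electronic energy in the gas phase.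

What does a continuum around the molecule do? Four settings answer this. In the first, the barrier, counted from the reactant at its lowest located minimum, moves by 0.5 kcal/mol on the way from the gas phase into a conductor-like polarizable continuum model of acetonitrile, at B3LYP-D3(BJ)/def2-SVP, in electronic energy: the two values count as about the same. In the second, the barrier, counted from the reactant at its lowest located minimum, moves by 0.2 kcal/mol on the way from the gas phase into the SMD (solvation model based on density) continuum model of acetonitrile, at B3LYP-D3(BJ)/def2-SVP, in electronic energy: the two values count as about the same. In the third, the barrier, counted from the reactant at its lowest located minimum, moves by 0.3 kcal/mol on the way from the gas phase into a conductor-like polarizable continuum model of toluene, at B3LYP-D3(BJ)/def2-SVP, in electronic energy: the two values count as about the same. In the fourth, the barrier, counted from the reactant at its lowest located minimum, moves by 0.1 kcal/mol on the way from the gas phase into the SMD (solvation model based on density) continuum model of toluene, at B3LYP-D3(BJ)/def2-SVP, in electronic energy: the two values count as about the same.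

Where does the step lead, once boron stands on C3 beside the difluoromethyl group? The calculation finds a reaction energy of 2.7 kcal/mol at B3LYP-D3(BJ)/def2-SVP in the gas phase, in electronic energy, between the minima at the two ends of the path. The step shows a reaction energy of 0.9 kcal/mol at ωB97M-V/def2-TZVP//B3LYP-D3(BJ)/def2-SVP in the gas phase, in electronic energy, between the minima at the two ends of the path.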